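Let us put the step on the board and read it: `C1CCCCc2c(oc(=O)c([c:9]2[O-:3])[C@H](CC(C)C)c2ccccc2)C1.C[CH2:4][Br:2]>>c1(c([c:9](c2CCCCCCc2o1)[O:3][CH2:4]C)[C@H](CC(C)C)c1ccccc1)=O.[Br-:2]`. In the substrate, O3 carries the formal negative charge and sits on C9, a ring carbon whose neighbour bears the side chain with the phenyl group. In the bromoethane, C4 is a methylene carbon that holds Br2 and a methyl group. Between the two sides of the arrow, O3-C4 forms and C4-Br2 breaks, and bromide stands alone among the products.

In kind, the step is a substitution of halide by an aryloxide.

Now, how high is the barrier of this step? And when we quote it, which kind of energy do we mean, and where does our count begin? We need one convention on the board before any number goes up: gas-phase electronic energy is meant, measured from the separated molecules, where nothing else is named. The source of coordinates and energies is the neural network potential OrbMol v2. With that agreed, the calculation gives the step a barrier that comes to 7.8 kcal/mol above the isolated molecules, in electronic energy. One starting conformer lies behind the barrier.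

Let us take the first question and leave the bare electronic energy for the one further kind of energy we have here. Grimme's treatment of low modes gives each vibration an entropy between that of a harmonic oscillator and that of a free rotor, closer to the rotor the softer the vibration, while zero-point energy and enthalpy stay harmonic. The same saddle point now carries a barrier that comes to 21.3 kcal/mol above the isolated molecules, in free energy (Grimme's treatment of low modes, 298 K, 1 atm). Setting the two kinds side by side, free energy in place of electronic energy lifts the barrier measured from the separate molecules by 13.5 kcal/mol.

Then the second question. Two partners can be counted apart or together, so where do we put our zero? Taking them together, the saddle point carries a barrier that comes to 19.4 kcal/mol above the complex of both partners, in electronic energy. Between our two zeros, the electronic barrier is 11.6 kcal/mol higher from the complex of the two partners than from the separated molecules. We finish with the same zero and the other kind of energy, which gives a barrier that comes to 19.9 kcal/mol above the complex of both partners, in free energy. The potential was built to copy ωB97M-V/def2-TZVPD.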